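`C=[CH:4]C.N[NH:7][CH:3]=O`

The ring of four reacting atoms at the saddle point, C4, H4, C3 and N7, belongs to this reaction: `C=[CH:4]C.N[NH:7][CH:3]=O>>C=[C:4](C)[NH:7]N.O=[CH2:3]`. The bonds that change in this step: a carbon-hydrogen bond forms, a carbon-nitrogen bond forms, a carbon-hydrogen bond breaks and a carbon-nitrogen bond breaks; the members of its class, steps that start from two molecules, drawn from a public data set and recomputed here, share this pattern. For the class it counts which bonds change and which of them share an atom, nothing else in the molecules; no member has more than 9 non-hydrogen atoms. One partner is propene, `C=[CH:4]C`. Its labelled carbon C4 is the inner alkene carbon: it carries the methyl group, the double bond to the methylene end, and the hydrogen H4. The other partner is formic hydrazide, `N[NH:7][CH:3]=O`, a hydrazine with a formyl group on one nitrogen. In this molecule N7 carries one hydrogen, the terminal amino group and the formyl carbon C3, while C3 carries its own hydrogen and a double bond to oxygen. Two bonds break: C4-H4 in propene and N7-C3 in the hydrazide. Two bonds form, each between atoms that start in different molecules: C4-N7 forms between the alkene carbon and the nitrogen, and H4-C3 forms between the hydrogen from propene and the formyl carbon. The products are two separate molecules. In `C=[C:4](C)[NH:7]N`, C4 now bears N7 in place of H4, which puts a hydrazinyl group on the alkene carbon. In `[CH2:3]=O`, formaldehyde, C3 now bears the former H4 in place of N7, and with that two hydrogens beside its oxygen. In this class two molecules meet at the saddle point; level, geometries and harmonic frequencies: B3LYP-D3(BJ)/def2-SVP; ideal gases, 298.15 K, 1 atm each; barriers count from the separated molecules. A free energy of activation holds more than the electronic barrier: the changes in zero-point energy and thermal enthalpy, and the entropy change times minus the temperature. This step's barrier: 78.4 kcal/mol in electronic energy, 90.2 kcal/mol in free energy; the correction is +11.8 kcal/mol. By itself the entropy term is +13.8 kcal/mol: two molecules that moved freely are one unit at the saddle point, and that motion is now vibration. Over 60 counted steps of the class: a median correction of +11.3 kcal/mol, +8.1 kcal/mol to +12.3 kcal/mol for four in five; this step's correction lies inside that range. The rule to carry over: electronic barrier plus 11.3 kcal/mol gives the barrier in free energy, within 3.2 kcal/mol for at least four in five counted steps. The rule's answer for this step is 89.7 kcal/mol, the calculated barrier 90.2 kcal/mol; they part by 0.5 kcal/mol: inside the margin.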